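Question: for the addition of `O=[CH:3]O` to `[CH2:4]=[CH:2]/[CH:9]=[CH:7]\N`, how does the calculated barrier differ among the levels of theory applied to the same optimised structures?

At the saddle point the reacting atoms form a ring of six: H3, C3, C7, C9, C2 and C4. The drawn structures say what happens inside it. In `O=[CH:3]O` the hydrogen H3 sits on the carbonyl carbon C3. In `N/[CH:7]=[CH:9]\[CH:2]=[CH2:4]` the carbon C7 bears the amino group, and the chain runs on through C9 and C2 to the methylene end C4. On the way to `N[CH:7]([C:3](=O)O)/[CH:9]=[CH:2]\[CH3:4]`, C3-H3 breaks. C7-C3 forms, which puts the acid group on the carbon that carries the nitrogen. C4-H3 forms and turns the methylene end into a methyl group. Within the chain, C7-C9 drops to a single bond, C9-C2 rises to a double bond, and C4-C2 drops to a single bond.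

The saddle point and the minima on both sides were optimised at B3LYP-D3(BJ)/def2-SVP in the gas phase; each of the other levels is a single point on those structures. Two things are open. What does going to each of the other levels do to the barrier? And how high is the barrier at each of them?

The convention comes before any energy: unless something else is named, an energy here is an electronic energy at B3LYP-D3(BJ)/def2-SVP in the gas phase, and a barrier is counted from the separated molecules.

The shifts are taken one level after another. For the step under study, in electronic energy in the gas phase, the change from B3LYP-D3(BJ)/def2-SVP to M06-2X/def2-TZVP//B3LYP-D3(BJ)/def2-SVP raises the barrier, counted from the separated molecules, by 6.8 kcal/mol. As for the remaining level, in electronic energy in the gas phase, the change from B3LYP-D3(BJ)/def2-SVP to ωB97M-V/def2-TZVP//B3LYP-D3(BJ)/def2-SVP raises the barrier, counted from the separated molecules, by 7.1 kcal/mol.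

Now the barriers themselves, in the same order of levels: the barrier in electronic energy above the separated molecules in the gas phase, always with the saddle point and the minima on both sides as optimised at B3LYP-D3(BJ)/def2-SVP, comes to 34.7 kcal/mol at B3LYP-D3(BJ)/def2-SVP, 41.5 kcal/mol at M06-2X/def2-TZVP and 41.8 kcal/mol at ωB97M-V/def2-TZVP.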